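`COC(=O)c1ccc([C:5](=[O:8])[SiH3:7])cc1>>COC(=O)c1ccc([C:5][O:8][SiH3:7])cc1`

`c1coc([C:5](=[O:8])[SiH3:7])n1>>c1coc([C:5][O:8][SiH3:7])n1`

The two reactions drawn here belong to one class: read from left to right, each is a 1,2-shift of silicon from carbon to oxygen in an acylsilane.

The single change between the two structures is the group on C5: the 4-(methoxycarbonyl)phenyl member carries a 4-(methoxycarbonyl)phenyl group there, and the oxazol-2-yl member carries an oxazol-2-yl group. This group is bonded directly to C5, an atom that loses a bond in the reaction. In the 4-(methoxycarbonyl)phenyl member, the group is a six-membered benzene ring with a methyl ester at the ring position opposite its point of attachment. In the oxazol-2-yl member, it is a five-membered ring of three carbons, one oxygen and one nitrogen, attached through the ring carbon that lies between the oxygen and the nitrogen. The rest of the two molecules is identical: C5 is double-bonded to O8 and single-bonded to Si7, and Si7 carries three hydrogens. In both reactions, Si7-O8 forms, Si7-C5 breaks, and C5-O8 drops to a single bond. Each product is a carbene: C5 has two bonds, one to its ring and one to O8, and O8 links C5 to Si7.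

Each structure is optimised at B3LYP-D3(BJ)/def2-SVP, and the harmonic frequencies are computed on it at the same level; the barriers are given at B3LYP-D3(BJ)/def2-SVP, in the gas phase, all of them; the two barriers have the same kind of zero: the reactant at its lowest located minimum; no lower barrier is named where the two lie within 1.0 kcal/mol; zero-point-corrected means that the zero-point energy of the harmonic vibrations is added to the electronic energy.

The barriers in electronic energy are 35.6 kcal/mol for the 4-(methoxycarbonyl)phenyl member and 39.4 kcal/mol for the oxazol-2-yl member; between the two lies a gap of 3.8 kcal/mol, the 4-(methoxycarbonyl)phenyl member being the lower.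

In the zero-point-corrected energy the calculation gives 35.2 kcal/mol for the 4-(methoxycarbonyl)phenyl member and 38.8 kcal/mol for the oxazol-2-yl member; the 4-(methoxycarbonyl)phenyl member's is the lower by 3.6 kcal/mol.

Going from electronic energy to the zero-point-corrected energy, the barrier of the 4-(methoxycarbonyl)phenyl member moves by -0.4 kcal/mol, that of the oxazol-2-yl member by -0.6 kcal/mol; with its sign, as the oxazol-2-yl member's barrier less the 4-(methoxycarbonyl)phenyl member's, the gap reads +3.8 kcal/mol and then +3.6 kcal/mol: a move of 0.2 kcal/mol.

For the 98 pairs counted in this class, which 80 reactions make up, the median size of a barrier's move is 1.0 kcal/mol, that of a gap's move 0.1 kcal/mol; 0.2 kcal/mol or less is the move of eight gaps in ten; among the 60 pairs with a called gap in electronic energy the order is the same in the zero-point-corrected energy for 59, the other way round for none and too close to call for 1; the count takes in this pair too.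

For a further pair of this class, the gap in the zero-point-corrected energy is estimated as the gap in electronic energy, plus or minus 0.2 kcal/mol in eight cases of ten; the barriers themselves move at least twice as far: 1.0 kcal/mol in the median against 0.1 kcal/mol; these numbers are on the change of the kind of energy alone, not on how true the harmonic treatment is.

This pair's gap moves by 0.2 kcal/mol, within the allowance of 0.2 kcal/mol; and the order stands: the lower barrier is the 4-(methoxycarbonyl)phenyl member's in electronic energy and in the zero-point-corrected energy.

How often such an estimate holds was counted on some computed cases of the class; for further cases it may hold less often.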